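The step as drawn, read for the groups at the reacting atoms: `CC[n:5]1[n:3][c:9](-c2ccccc2Cl)[o:2][c:6]1=O>>CC[N-:5][N+:3]#[C:9]c1ccccc1Cl.O=[C:6]=[O:2]`.

As drawn, from left to right, this step is a loss of carbon dioxide from a 1,3,4-oxadiazol-2(3H)-one to a nitrile imine.

The reactant is a five-membered ring of N5, N3, C9, O2 and C6, with the two nitrogens adjacent. An ethyl group sits on N5, attached through its methylene carbon. C9 carries a phenyl ring, and a chlorine stands on the ring carbon next to the one bonded to C9. C6 lies between N5 and O2 and carries an unlabelled carbonyl oxygen outside the ring. N3 has no substituent, its only neighbours being N5 and C9. O2 has just its two ring neighbours, C9 and C6. The reactant carries no formal charges.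

Two bonds break: C9-O2 and N5-C6. With both gone the ring is open, and two molecules stand where one stood. One product is carbon dioxide, where C6 is bonded to O2 and to the carbonyl oxygen. C6-O2 rises to a double bond. The other product is the open chain of the nitrile imine, running from the ethyl group through N5 and N3 to C9 and the chlorophenyl ring. C9-N3 is drawn there as a triple bond. N5 bears a formal negative charge and N3 a formal positive charge, on adjacent atoms of the one product.

Every structure stays as optimised in the gas phase; a solvent model changes the energy alone; the zero of every barrier is the reactant at its lowest located minimum; one level serves throughout, B3LYP-D3(BJ)/def2-SVP, and the energies are electronic. From a conductor-like polarizable continuum model of acetonitrile to the SMD (solvation model based on density) continuum model of acetonitrile this step's barrier goes from 48.4 kcal/mol to 49.2 kcal/mol; the shift with the change of model is +0.8 kcal/mol. Among the steps counted for the class, 111 in all, the median shift of the barrier is +0.5 kcal/mol; eight of ten lie between +0.2 kcal/mol and +0.8 kcal/mol; this step belongs to those counted and lies at the upper edge of that span. Where a further step of this class comes in, its barrier in the conductor-like model of acetonitrile plus 0.5 kcal/mol stands for the one in the SMD model of acetonitrile, in most cases within 0.3 kcal/mol (so far does the span reach from its median); the margin is as wide as the shift scatters in the class and says nothing of a model's accuracy; at 0.3 kcal/mol the margin is over half of the median's 0.5 kcal/mol: the rule says which way the barrier shifts rather than how far. For the step at hand, 48.4 kcal/mol plus 0.5 kcal/mol gives 48.9 kcal/mol; in the SMD model of acetonitrile the calculation finds 49.2 kcal/mol, a distance of 0.3 kcal/mol, inside the margin; the barrier in the conductor-like model of acetonitrile, left as it is, lies 0.8 kcal/mol from the value computed in the SMD model of acetonitrile.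

How often such an estimate holds was counted on some computed cases of the class; for further cases it may hold less often.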